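`C/[CH:8]=[CH:1]/[CH2:2][S@@:3](C)=[O:6]`

Sulfur S3 carries a methyl group and O6, and its third bond runs to the methylene carbon C2, in the step `C/[CH:8]=[CH:1]/[CH2:2][S@@:3](C)=[O:6]>>C[C@@H:8]([CH:1]=[CH2:2])[O:6][S:3]C`. The step drawn here, read from left to right, is a [2,3]-sigmatropic rearrangement of an allylic sulfoxide or selenoxide (the Mislow-Evans type).

Notes on the left side. The reactant is a methyl sulfoxide with a four-carbon chain on sulfur, and that chain runs C2, C1, C8, then a terminal methyl group. C2 has two hydrogens and sits between S3 and the alkene carbon C1. C1 and C8 each carry one hydrogen and share the double bond, drawn trans. The one carbon substituent on the alkene is the methyl group on C8. S3 is a stereocentre as drawn, O6 is drawn doubly bonded to it, and the drawing has no formal charges.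

Now the changes, all among C8, C1, C2, S3 and O6. C8-O6 forms, joining the oxygen to the alkene carbon that bears the methyl group. C2-S3 breaks, so the chain leaves sulfur at its methylene end and ends up bound to oxygen through its other end. C1-C2 rises to a double bond, C8-C1 drops to a single bond, and S3-O6 drops to a single bond. At the saddle point, C8, C1, C2, S3 and O6 form a ring of five atoms.

The product is a sulfenate ester with a terminal vinyl group: C8 is now a stereocentre as drawn, bearing hydrogen, the methyl group, O6 and C1, and S3 bears O6 and its methyl group.

Gas phase, electronic energies, barriers from the reactant at its lowest located minimum; the geometries come from B3LYP-D3(BJ)/def2-SVP. The barrier of this step: 11.5 kcal/mol at B3LYP-D3(BJ)/def2-SVP; 23.8 kcal/mol at ωB97M-V/def2-TZVP; the move, +12.3 kcal/mol. For that change the class's median is +12.1 kcal/mol over 99 steps computed alike; eight of ten lie between +7.3 kcal/mol and +13.6 kcal/mol; this step lies inside that span. The barrier at B3LYP-D3(BJ)/def2-SVP with the class's median added came within 4.8 kcal/mol of the barrier at ωB97M-V/def2-TZVP in eight of ten or more of these steps: allow for as much on a next step of the class. On this step itself 11.5 kcal/mol with the median added gives 23.6 kcal/mol, 0.2 kcal/mol from the 23.8 kcal/mol at ωB97M-V/def2-TZVP: within that allowance; without the median added the miss is 12.3 kcal/mol; this step is itself among the 99 steps counted.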